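Student: If a paper quotes a barrier for this rearrangement, how high is that barrier once the level of theory is changed?

Tutor: Begin with the ring of atoms in which the bonds change. In `C/[CH:3]=[CH:6]/[CH2:1][O:2]/[CH:7]=[CH:8]\F` the chain runs C3, C6, C1, O2, C7, C8, and at the saddle point these six reacting atoms close into a ring of six atoms, in the boat shape. C8, the carbon that bears the fluorine, meets C3, the carbon that bears the methyl group, and C8-C3 forms. Across the ring O2-C1 breaks. The other four bonds change their order. C7-O2 rises to a double bond, which gives the aldehyde group of the product. C1-C6 rises to a double bond, which gives the vinyl group. C8-C7 drops to a single bond, and C6-C3 drops to a single bond. What comes out is `C[C@H:3]([CH:6]=[CH2:1])[C@H:8](F)[CH:7]=[O:2]`, with two neighbouring stereocentres at C3 and C8.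

Reading the structures tells us which bonds change, and it stops there. How high is the saddle point above the starting ether? And what does each of the other levels say when it is given the very same structures? For that we need a convention, so let me fix it once: what follows is electronic energy at B3LYP-D3(BJ)/def2-SVP in the gas phase wherever nothing else is named, with each barrier counted from the reactant at its lowest located minimum. The saddle point and the minima on both sides were optimised at that level, and every other level is a single point on those structures.

Now the barriers, one level after another. The starting value, at the level that found the structures, is a barrier of 28.2 kcal/mol in electronic energy above the reactant at its lowest located minimum at B3LYP-D3(BJ)/def2-SVP in the gas phase. For the second level the single points yield a barrier of 29.8 kcal/mol in electronic energy above the reactant at its lowest located minimum at B3LYP/6-31G(d)//B3LYP-D3(BJ)/def2-SVP in the gas phase. Next in line stands a barrier of 31.3 kcal/mol in electronic energy above the reactant at its lowest located minimum at PBE0-D3(BJ)/def2-SVP//B3LYP-D3(BJ)/def2-SVP in the gas phase. The fourth level returns a barrier of 32.7 kcal/mol in electronic energy above the reactant at its lowest located minimum at ωB97X-D/6-311+G(d,p)//B3LYP-D3(BJ)/def2-SVP in the gas phase.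

The reaction energies deserve a paragraph of their own. For the geometry's own level the calculation finds a -17.5 kcal/mol reaction energy in electronic energy between the separate, relaxed molecules of the two sides at B3LYP-D3(BJ)/def2-SVP in the gas phase. The next level has a -17.2 kcal/mol reaction energy in electronic energy between the separate, relaxed molecules of the two sides at B3LYP/6-31G(d)//B3LYP-D3(BJ)/def2-SVP in the gas phase. Then comes a -18.4 kcal/mol reaction energy in electronic energy between the separate, relaxed molecules of the two sides at PBE0-D3(BJ)/def2-SVP//B3LYP-D3(BJ)/def2-SVP in the gas phase, and then a -21.3 kcal/mol reaction energy in electronic energy between the separate, relaxed molecules of the two sides at ωB97X-D/6-311+G(d,p)//B3LYP-D3(BJ)/def2-SVP in the gas phase.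

Your question was about the differences, so here are the shifts against the geometry's own level, in the same order. In electronic energy in the gas phase, the change from B3LYP-D3(BJ)/def2-SVP to B3LYP/6-31G(d)//B3LYP-D3(BJ)/def2-SVP raises the barrier, counted from the reactant at its lowest located minimum, by 1.6 kcal/mol. In electronic energy in the gas phase, the change from B3LYP-D3(BJ)/def2-SVP to PBE0-D3(BJ)/def2-SVP//B3LYP-D3(BJ)/def2-SVP raises the barrier, counted from the reactant at its lowest located minimum, by 3.1 kcal/mol. In electronic energy in the gas phase, the change from B3LYP-D3(BJ)/def2-SVP to ωB97X-D/6-311+G(d,p)//B3LYP-D3(BJ)/def2-SVP raises the barrier, counted from the reactant at its lowest located minimum, by 4.5 kcal/mol.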